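`[H]/N=[N+:1]1/C(=N/[H])[CH-:6][CH2:3]1`

How far does the barrier of this ring opening shift between two kinds of calculation, and what should I allow for on the next step of its kind?

The bonds at stake are C3-N1 and C6-C3, in the step `[H]/N=[N+:1]1/C(=N/[H])[CH-:6][CH2:3]1>>[H]/N=C([CH:6]=[CH2:3])/[N:1]=N/[H]`. The steps classed with this one are steps that start from one molecule, taken from a public data set and computed anew; they share one pattern of bonds with it: a carbon-nitrogen bond breaks and a carbon-carbon single bond becomes a double bond. Membership goes by the changing bonds and by which of them share an atom, not by what else the molecule bears; the largest member has 10 non-hydrogen atoms.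

Let us take the reactant slowly. It is neutral overall, and its four-membered ring holds one nitrogen and three carbons. N1 carries a formal positive charge; it is joined to C3, to the unlabelled ring carbon, and by a double bond to an outer nitrogen that bears one hydrogen. The unlabelled ring carbon has a double bond to a second outer nitrogen, also with one hydrogen, and a single bond to C6. C6 carries the formal negative charge and one hydrogen, and C3 is a methylene group bonded to C6 and N1.

In the step, C3-N1 breaks, which opens the ring, and C6-C3 rises to a double bond. The product is an open chain with a new terminal methylene group at C3, and N1 and C6 are now both formally uncharged.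

On geometries from B3LYP-D3(BJ)/def2-SVP throughout: electronic energies in the gas phase, with barriers from the minimum at the reactant end of the path. This step's barrier reads 9.6 kcal/mol at B3LYP/def2-SVP and 9.7 kcal/mol at B3LYP-D3(BJ)/def2-SVP, a move by +0.1 kcal/mol. The class's own record, 87 steps computed alike: a median move of +0.2 kcal/mol, eight of ten from -0.1 kcal/mol to +0.5 kcal/mol: this step lies inside that span. A small median move, +0.2 kcal/mol: the allowance is what to mind; for a next step of this class computed alike, add the class's median to its barrier at B3LYP/def2-SVP and allow 0.3 kcal/mol either way for the barrier at B3LYP-D3(BJ)/def2-SVP: of the steps counted, eight of ten or more bear that out. If nothing is added, this step's barrier at B3LYP/def2-SVP is 0.1 kcal/mol off the one at B3LYP-D3(BJ)/def2-SVP; the class's median added gives a sum of 9.8 kcal/mol, 0.1 kcal/mol away: within the allowance. This step is one of the 87 steps counted.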